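Two bonds have to break in `C[N:5]1[C:4](=[O:9])[C:7](=O)[C:8](Cl)=[C:2]1C1CCC1>>C/[N:5]=[C:2](\C1CCC1)[C:8](Cl)=[C:7]=O.[C-:4]#[O+:9]`: N5-C4 and C4-C7. As drawn, from left to right, this step is a loss of carbon monoxide from a pyrrole-2,3-dione to an imidoylketene. The reactant is a five-membered ring, and going round it the atoms run N5, C4, C7, C8, C2 and back to N5. N5 carries a methyl group. C4 is a carbonyl carbon bearing O9, and C7, its neighbour in the ring, is another carbonyl carbon. C8 carries chlorine and is joined by a double bond to C2, which carries a cyclobutyl group. C4 is bonded to the rest of the ring only through N5 and C7. Once N5-C4 and C4-C7 are broken, C4 departs with O9 as carbon monoxide, `[C-:4]#[O+:9]`, and C4-O9 rises to a triple bond. The other product, `C/[N:5]=[C:2](/[C:8](Cl)=[C:7]=O)C1CCC1`, is an open chain. In it, N5-C2 rises to a double bond, and N5 is now an imine nitrogen. C8-C2 drops to a single bond. C7-C8 rises to a double bond, and C7 is now the ketene carbon bearing the remaining oxygen. The two barriers are taken from the reactant at its lowest located minimum; one level serves throughout, B3LYP-D3(BJ)/def2-SVP, for geometries and harmonic frequencies too; free energies are for an ideal gas at 1 atm, 298.15 K; in this class one molecule passes through the saddle point. Three terms lead from the electronic barrier to the free energy of activation: zero-point energy, thermal enthalpy, and minus the temperature times the entropy, each as a change. This step has an electronic barrier of 53.4 kcal/mol; in free energy it stands at 48.1 kcal/mol: a correction of -5.3 kcal/mol. 220 steps counted for the class: a median correction of -4.9 kcal/mol, four in five between -5.5 kcal/mol and -4.2 kcal/mol; this step's correction lies inside that range. With only the electronic barrier of a further step in hand: take off 4.9 kcal/mol, keep 0.7 kcal/mol as margin; at least four of five counted steps lay inside. Here: 53.4 kcal/mol less 4.9 kcal/mol leaves 48.5 kcal/mol, against 48.1 kcal/mol computed: 0.4 kcal/mol apart, inside the margin.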